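Seeing the two structures, the forecaster thought of a ring closure in which both new bonds would be made in the same passage over one saddle point. What is drawn is this: partner A is `[CH2:6]=[CH:3]/[CH:7]=[CH:5]/Cl`, which bears C3, C5, C6 and C7, and partner B is `O=C1[CH:2]=[CH:1]C(=O)C(Cl)=C1`, which bears C1 and C2. Partner A is a chain of four carbons, C6, C3, C7 and C5, with a chlorine on C5 and nothing but hydrogen on C6. Partner B is a six-membered ring with two carbonyl groups, a chlorine on one of its double bonds and none on the other, which is C1-C2. In the product `O=C1C=C(Cl)C(=O)[C@@H:1]2[CH2:6][CH:3]=[CH:7][C@H:5](Cl)[C@H:2]12` the bonds C6-C1 and C5-C2 are new bonds. C6-C3, C7-C5 and C1-C2 each drop to a single bond. C3-C7 rises to a double bond.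

On the height of the barrier, the forecaster reasoned that the two carbonyl groups next to C1-C2 and the chlorine across the ring would pull electron density out of that double bond. It expected an eager reaction partner for that reason. The forecaster judged the chlorine on C5 a mixed blessing, which should help a little by lending a lone pair and should cost a little by pulling on the carbon and by its size. The barrier was therefore expected to lie somewhat above that of the same chain without chlorine.

On the two new bonds, the forecaster argued that C6 would be the more nucleophilic and the more open end of the chain. Its contact with C1 should then be the tighter one at the saddle point, while the contact of C5 with C2 was expected to stay longer. On the position of the saddle point, the forecaster reasoned that a ring closure releasing so much energy, with both new bonds still long, should have its transition state early.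

Now to the optimised structures, geometry before energy. The reacting atoms form a ring of six atoms in an endo transition state, and the path has a single stage. For the carbon of partner A that bears only hydrogen, the saddle point has C6-C1 measuring 2.13 Å at the transition state, against C6-C1 measuring 1.53 Å at the product end of the path. For this contact, the blind forecast of 2.18 Å for C6-C1 at the transition state came out 0.05 Å too long, which counts as a hit. For the carbon that carries chlorine, the saddle point shows C5-C2 measuring 2.32 Å. The finished bond is C5-C2 measuring 1.54 Å at the product end of the path. The blind forecast of 2.45 Å for C5-C2 at the transition state came out 0.13 Å too long, which counts as a hit.

How far has the bonding come at that point? A word on the yardstick: the bond orders are of Wiberg's kind, in the IAO basis and the charges are IAO charges, at B3LYP-D3(BJ)/def2-SVP. By that yardstick C6-C1 has covered 41% of the way to its product bond order at the transition state, and C5-C2 has covered 31% of the way to its product bond order. Over the pair, the two forming bonds have made 36% of their change in bond order on average. The four bonds that only change their order stand at C6-C3 with a bond order of 1.42, C3-C7 with a bond order of 1.42 and C7-C5 with a bond order of 1.43 in partner A. In partner B there is C1-C2 with a bond order of 1.39. As to where on the path this structure lies, the blind forecast that the transition state would be early holds: this is an early transition state.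

That leaves the energies, and their convention comes with them: the level is ωB97M-V/def2-TZVP//B3LYP-D3(BJ)/def2-SVP in the gas phase and the energies are given in enthalpy, unless something else is named; a barrier is counted from the separated molecules. The price of bending the two molecules into shape can be split up: the 21.6 kcal/mol of electronic energy to distort partner A, the 10.7 kcal/mol of electronic energy to distort partner B and the electronic interaction energy of -25.8 kcal/mol between them add up to the barrier of 6.5 kcal/mol in electronic energy above the separated molecules at B3LYP-D3(BJ)/def2-SVP in the gas phase. For the whole reaction the calculation gives a -40.4 kcal/mol reaction energy in enthalpy between the separate, relaxed molecules of the two sides at ωB97M-V/def2-TZVP//B3LYP-D3(BJ)/def2-SVP in the gas phase. The climb to the saddle point comes out as a barrier of 14.7 kcal/mol in enthalpy above the separated molecules at ωB97M-V/def2-TZVP//B3LYP-D3(BJ)/def2-SVP in the gas phase. Set against that number, the blind forecast of 17.0 kcal/mol for the barrier in enthalpy above the separated molecules at ωB97M-V/def2-TZVP//B3LYP-D3(BJ)/def2-SVP in the gas phase came out 2.3 kcal/mol too high.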